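In `O=c1o[cH:6][cH:3][cH:5][cH:8]1.COC[C:9](C(=O)OC)=[CH2:7]>>COC[C@:9]1(C(=O)OC)[C@@H:8]2C(=O)O[C@@H:6]([CH:3]=[CH:5]2)[CH2:7]1`, the bonds to be made are C8-C9 and C6-C7, and no bond breaks as drawn. As drawn, from left to right, this step is a Diels-Alder reaction of a 2-pyrone with an alkene.

What is each molecule? The pyrone is a six-membered ring of five carbons and one oxygen. Going round from the ring oxygen, the atoms are C6, C3, C5 and C8, and then a lactone carbonyl carbon that closes back to that oxygen. Double bonds are drawn between C6 and C3 and between C5 and C8, and each of these four carbons bears one hydrogen. The alkene has its double bond between C9 and C7. C7 is a methylene end with two hydrogens. C9 bears a methoxymethyl group and a methyl ester group, and it has no hydrogen.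

Which atom meets which? The reacting ends of the pyrone are the two outer carbons of the run C6, C3, C5, C8. C8, bonded to the lactone carbonyl carbon, forms its new bond to the substituted carbon C9. C6, bonded to the ring oxygen, forms its new bond to the methylene end C7.

What becomes of the double bonds? C9-C7 drops to a single bond. C8-C5 and C3-C6 each drop to a single bond, and C5-C3 rises to a double bond.

What is new in the product? A six-membered carbon ring now runs through C6, C3, C5, C8, C9 and C7, and the lactone bridge spans C8 and C6, which makes the product bicyclic. C9 is a quaternary carbon that carries both of its groups, and C8 and C6 each retain one hydrogen.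

On geometries from B3LYP-D3(BJ)/def2-SVP throughout: electronic energies in the gas phase, with barriers from the separated molecules. The barrier of this step: 10.6 kcal/mol at B3LYP-D3(BJ)/def2-SVP; 16.8 kcal/mol at B3LYP-D3(BJ)/def2-TZVP; the move, +6.2 kcal/mol. That move has a median of +4.8 kcal/mol in its class (36 steps computed alike) and runs from +3.5 kcal/mol to +6.1 kcal/mol in eight of ten: this step lies over the upper end of that span. Add the class's median to a barrier at B3LYP-D3(BJ)/def2-SVP: in eight of ten or more of these steps the sum lay within 1.3 kcal/mol of the barrier at B3LYP-D3(BJ)/def2-TZVP; on a next step of the class allow for as much. For this step the sum did not come within the allowance: 15.4 kcal/mol, 1.4 kcal/mol from its barrier at B3LYP-D3(BJ)/def2-TZVP; taken as it is, the barrier at B3LYP-D3(BJ)/def2-SVP misses that at B3LYP-D3(BJ)/def2-TZVP by 6.2 kcal/mol; this step is itself among the 36 steps counted.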